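`O=[C:2]=[CH:9]/[CH:4]=[CH:8]\[CH:6]=[CH:3]/c1ccco1`

Start with the two ends of this chain, where you will find the reacting atoms. At one end stands C2, the ketene carbon, double-bonded to oxygen and to C9; at the other stands C3, which carries one hydrogen and a furan ring, attached through the ring carbon next to the ring oxygen. You are looking at this reaction: `O=[C:2]=[CH:9]/[CH:4]=[CH:8]\[CH:6]=[CH:3]/c1ccco1>>O=[C:2]1[CH:9]=[CH:4][CH:8]=[CH:6][C@H:3]1c1ccco1`. The step drawn here, read from left to right, is a six-electron ring closure of a dienylketene to a cyclohexa-2,4-dienone. Which bond is new? C2-C3 forms and joins the two ends of the chain. And the bonds between those ends? C2-C9 drops to a single bond, C9-C4 rises to a double bond, C4-C8 drops to a single bond, C8-C6 rises to a double bond, and C6-C3 drops to a single bond. What do you find in the product? You find a new six-membered carbon ring, in which C2 now bears its oxygen as a ring carbonyl group between C9 and C3, while C3 has become a saturated carbon bearing C2, C6, one hydrogen and the furan ring. On geometries from B3LYP-D3(BJ)/def2-SVP throughout: electronic energies in the gas phase, with barriers from the reactant at its lowest located minimum. From B3LYP-D3(BJ)/def2-SVP to B3LYP-D3(BJ)/def2-TZVP this step's barrier goes from 18.3 kcal/mol to 19.9 kcal/mol: by +1.6 kcal/mol. The class's own record, 115 steps computed alike: a median move of +1.3 kcal/mol, eight of ten from +0.9 kcal/mol to +1.8 kcal/mol: this step lies inside that span. The rule to carry over to a next step of this class computed alike: barrier at B3LYP-D3(BJ)/def2-SVP plus the class's median gives the barrier at B3LYP-D3(BJ)/def2-TZVP, within 0.5 kcal/mol for eight of ten or more of the steps counted. This step's own barriers, 18.3 kcal/mol at B3LYP-D3(BJ)/def2-SVP and 19.9 kcal/mol at B3LYP-D3(BJ)/def2-TZVP, differ by 1.6 kcal/mol; once the median is added the distance is 0.3 kcal/mol (the sum: 19.6 kcal/mol): within the allowance. The 115 steps counted include this step.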